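`C([C:6]([NH:3][c:5]1[cH:1]c2c(cccc2)oc1=O)=[O:4])NCc1cnccc1`

The part that moves is the C6-N3 bond of this coumarin amide: `C([C:6]([NH:3][c:5]1[cH:1]c2c(cccc2)oc1=O)=[O:4])NCc1cnccc1`. What happens here is a rotation about the carbon-nitrogen bond of an N-aryl amide. Nitrogen N3 carries H3 and joins the coumarin ring at C5, next to the lactone carbonyl, while the carbonyl carbon C6 holds O4 and a methylene arm that runs through a secondary amine and another methylene to a pyridine ring. The side of O4 is held by H3 before the turn and by C5 after the turn. The neural network potential OrbMol v2 gave the geometries and energies.

The forecaster read the start as the less favoured cis amide, with H3 beside O4 and the coumarin carbon C5 on the same side as the methylene of the acyl arm, strained by contact between the ring and that arm. The end form, with C5 beside O4 and H3 opposite, looked like the normal trans anilide, and the forecaster judged it the better shape on several counts. There the ring could lie flat with the amide, the hydrogen on C1 could touch O4 weakly, and H3 could point at both the lactone carbonyl oxygen and the amine nitrogen of the arm, forming a pair of short hydrogen-bond contacts. Those contacts led the forecaster to call the reaction downhill by a margin beyond the usual cis-trans gap for an anilide. The barrier, in this thinking, came from breaking amide resonance, and the electron-poor coumarin, already drawing on the nitrogen lone pair and still able to take it up at the saddle, trimmed the cost somewhat below that of a simple anilide, with the climb counted from the higher cis start shorter again. At the saddle, the forecaster pictured C6-N3 losing its partial double-bond character and stretching, with the nitrogen pyramidalising slightly.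

The potential was fitted to ωB97M-V/def2-TZVPD. The angles tell the story of the turn first. Before the turn the dihedral angle O4-C6-N3-H3 is about 20°, at the transition state 74°, after the turn about -175°. The torsion O4-C6-N3-C5 runs from about -175° before the turn to -59° in the transition state and to about 0° after the turn. At the transition state H3 and C5 straddle the carbonyl plane and lean toward O4. What happens to the axis itself? C6-N3 is 1.44 Å at the saddle, against 1.37 Å before the turn and 1.36 Å after the turn. The guess of 1.44 Å for the axis at the transition state met the computed value. The nitrogen and the carbonyl oxygen complete the picture. At the transition state the angle sum at N3 comes to about 345°; it is 359° before the turn and 360° after the turn. Before the turn C6-O4 is 1.21 Å, at the transition state 1.20 Å, after the turn 1.22 Å. N3-C5 turns as well on the way; the twist about N3-C5 (zero when flat) moves from about 45° through about 35° in the transition structure to about 0°.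

And the energy? The measure is gas-phase electronic energy, from the starting minimum. The climb from the start carries a 10.7 kcal/mol barrier. The path started from a single initial conformer. For the barrier the forecast came to 12.5 kcal/mol, 1.8 kcal/mol too high. Where does the journey end? Counted from the start, the final form is 4.5 kcal/mol lower. The final form faces a barrier of 15.2 kcal/mol for the way back. For end minus start the guess came to -5.5 kcal/mol, 1.0 kcal/mol too low. Only one of the two paths over the top was calculated.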